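The step as drawn is `CO[c:5]1o[cH:3][cH:2][cH:6]1.c1coc([CH:7]=[O:9])n1>>CO[C@:5]12O[C@H:3]([CH:2]=[CH:6]1)[O:9][C@H:7]2c1ncco1`. On the first ring, C5 carries the methoxy group and sits next to the ring oxygen. C3, on the other side of that oxygen, carries only a hydrogen, and C2 and C6 lie between the two. In the second molecule, C7 is the aldehyde carbon, double-bonded to O9, and it sits on a five-membered ring holding a nitrogen and an oxygen. Reading across to the product, C5-C7 forms and C3-O9 forms. C7-O9, C5-C6 and C2-C3 each drop to a single bond, and C6-C2 rises to a double bond. As drawn, from left to right, this step is a hetero-Diels-Alder reaction of a diene with a heterodienophile.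

A synthetic chemist wants one number for the barrier, yet one saddle point carries several correct ones. How high is the climb? Which kind of energy is being quoted, and from which method? Unless the sentence names something else, read every energy as electronic energy at ωB97M-V/def2-TZVP on geometries from B3LYP-D3(BJ)/def2-SVP in the gas phase and every barrier as measured from the separated molecules. The transition state computed for this step is the exo one; the endo one lies lower in energy. The bare figure from the calculation is a barrier of 22.4 kcal/mol above the separated molecules, in electronic energy at ωB97M-V/def2-TZVP//B3LYP-D3(BJ)/def2-SVP in the gas phase.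

Now go through the kinds of energy one at a time. Zero-point energy comes next, and the step then stands at a barrier of 23.7 kcal/mol above the separated molecules, in electronic energy with zero-point energy at ωB97M-V/def2-TZVP//B3LYP-D3(BJ)/def2-SVP in the gas phase. The enthalpy of activation is the heat content of the saddle point minus that of the separated molecules, with vibrational and thermal terms counted in. For this step the calculation has a barrier of 23.0 kcal/mol above the separated molecules, in enthalpy at ωB97M-V/def2-TZVP//B3LYP-D3(BJ)/def2-SVP in the gas phase. Moving on to free energy, the computed climb is a barrier of 37.2 kcal/mol above the separated molecules, in free energy (harmonic, 1 atm) at ωB97M-V/def2-TZVP//B3LYP-D3(BJ)/def2-SVP in the gas phase. The treatment of the low modes gives a barrier of 37.7 kcal/mol above the separated molecules, in free energy (low modes after Grimme, 1 atm) at ωB97M-V/def2-TZVP//B3LYP-D3(BJ)/def2-SVP in the gas phase. The standard state is the last choice on this list. With harmonic modes the step shows a barrier of 35.3 kcal/mol above the separated molecules, in free energy (harmonic, 1 M) at ωB97M-V/def2-TZVP//B3LYP-D3(BJ)/def2-SVP in the gas phase. With the low-mode treatment it shows a barrier of 35.8 kcal/mol above the separated molecules, in free energy (low modes after Grimme, 1 M) at ωB97M-V/def2-TZVP//B3LYP-D3(BJ)/def2-SVP in the gas phase.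

Now go back to electronic energy, leave the structures alone, and change the method. Keeping the structures of the saddle point and of the minima on both sides as B3LYP-D3(BJ)/def2-SVP gave them, the barrier in electronic energy above the separated molecules in the gas phase is 21.3 kcal/mol at B3LYP-D3(BJ)/def2-SVP, 21.6 kcal/mol at M06-2X/6-311+G(d,p), 23.4 kcal/mol at M06-2X/def2-TZVP, 17.1 kcal/mol at PBE0-D3(BJ)/def2-SVP and 22.4 kcal/mol at ωB97M-V/def2-TZVP. Each method can also be held against the method that produced the geometries. To begin, set against B3LYP-D3(BJ)/def2-SVP, M06-2X/6-311+G(d,p)//B3LYP-D3(BJ)/def2-SVP moves the barrier, counted from the separated molecules, by 0.3 kcal/mol: the two values count as about the same; both barriers are in electronic energy in the gas phase. Then, set against B3LYP-D3(BJ)/def2-SVP, M06-2X/def2-TZVP//B3LYP-D3(BJ)/def2-SVP raises the barrier, counted from the separated molecules, by 2.1 kcal/mol; both barriers are in electronic energy in the gas phase. Finally, set against B3LYP-D3(BJ)/def2-SVP, PBE0-D3(BJ)/def2-SVP//B3LYP-D3(BJ)/def2-SVP lowers the barrier, counted from the separated molecules, by 4.2 kcal/mol; both barriers are in electronic energy in the gas phase.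

That leaves where the step leads. The path has a 7.6 kcal/mol reaction energy between the minima at the two ends of the path, in electronic energy at ωB97M-V/def2-TZVP//B3LYP-D3(BJ)/def2-SVP in the gas phase. The step shows a 15.4 kcal/mol reaction energy between the minima at the two ends of the path, in electronic energy at B3LYP-D3(BJ)/def2-SVP in the gas phase.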